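Bonds to make and break, reading `COC(=O)OC[C:8]#[CH:4].C1CO[BH:9]O1>>COC(=O)OC/[CH:8]=[CH:4]/[B:9]1OCCO1`: C4-B9 forms, C8-H9 forms, B9-H9 breaks. C4-C8 is drawn triple on the left and double on the right. Keep track of who goes where: boron ends up on C4, the terminal carbon with its own hydrogen, and H9 moves from B9 to C8, the carbon that carries the methylene and the methyl carbonate chain. The five-membered ring around B9, with two oxygens and two carbons, is drawn alike on both sides, as is the carbonate chain.

The step drawn here, read from left to right, is a hydroboration of an alkyne by a free monomeric borane, boron and hydrogen adding to one side over four centres.

The saddle point and the minima on both sides were optimised at B3LYP-D3(BJ)/def2-SVP, in the gas phase. That is the geometry's own level, and every other level in these notes is a single point on those geometries. Open questions for this one saddle point: how high is the barrier at each level, what is the reaction energy at each, and how far does each barrier stand from the value at the geometry's own level? Unless something else is named, barriers are counted from the complex of the two partners and given in electronic energy, in the gas phase, at B3LYP-D3(BJ)/def2-SVP.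

How high is the step where the structures were found? The calculation arrives at a barrier that comes to 41.8 kcal/mol above the complex of the two partners, in electronic energy at B3LYP-D3(BJ)/def2-SVP in the gas phase.

Now the single points, one functional after another. Note down a barrier that comes to 42.9 kcal/mol above the complex of the two partners, in electronic energy at B3LYP/6-31G(d)//B3LYP-D3(BJ)/def2-SVP in the gas phase. One functional on two basis sets comes next, starting with a barrier that comes to 41.4 kcal/mol above the complex of the two partners, in electronic energy at M06-2X/6-31G(d)//B3LYP-D3(BJ)/def2-SVP in the gas phase. Its partner entry is a barrier that comes to 41.9 kcal/mol above the complex of the two partners, in electronic energy at M06-2X/6-311+G(d,p)//B3LYP-D3(BJ)/def2-SVP in the gas phase. Another level brings a barrier that comes to 41.3 kcal/mol above the complex of the two partners, in electronic energy at ωB97X-D/6-311+G(d,p)//B3LYP-D3(BJ)/def2-SVP in the gas phase. The list closes with a barrier that comes to 40.7 kcal/mol above the complex of the two partners, in electronic energy at ωB97M-V/def2-TZVP//B3LYP-D3(BJ)/def2-SVP in the gas phase.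

And the two ends of the path? Same order of levels, opening with a reaction energy of -44.6 kcal/mol between the minima at the two ends of the path, in electronic energy at B3LYP-D3(BJ)/def2-SVP in the gas phase. Next comes a reaction energy of -46.9 kcal/mol between the minima at the two ends of the path, in electronic energy at B3LYP/6-31G(d)//B3LYP-D3(BJ)/def2-SVP in the gas phase. The pair with one functional has a reaction energy of -44.0 kcal/mol between the minima at the two ends of the path, in electronic energy at M06-2X/6-31G(d)//B3LYP-D3(BJ)/def2-SVP in the gas phase and then a reaction energy of -42.8 kcal/mol between the minima at the two ends of the path, in electronic energy at M06-2X/6-311+G(d,p)//B3LYP-D3(BJ)/def2-SVP in the gas phase. After that I write down a reaction energy of -45.8 kcal/mol between the minima at the two ends of the path, in electronic energy at ωB97X-D/6-311+G(d,p)//B3LYP-D3(BJ)/def2-SVP in the gas phase. The closing entry is a reaction energy of -44.1 kcal/mol between the minima at the two ends of the path, in electronic energy at ωB97M-V/def2-TZVP//B3LYP-D3(BJ)/def2-SVP in the gas phase.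

Back to the barrier, for the last question: how far does each single point stand from the geometry's own level? Going down the list once again, the entry that heads it comes out like this: set against B3LYP-D3(BJ)/def2-SVP, B3LYP/6-31G(d)//B3LYP-D3(BJ)/def2-SVP raises the barrier, counted from the complex of the two partners, by 1.1 kcal/mol; both barriers are in electronic energy in the gas phase. On to the pair with one functional, where set against B3LYP-D3(BJ)/def2-SVP, M06-2X/6-31G(d)//B3LYP-D3(BJ)/def2-SVP moves the barrier, counted from the complex of the two partners, by 0.4 kcal/mol: the two values count as about the same; both barriers are in electronic energy in the gas phase. With the other basis set, set against B3LYP-D3(BJ)/def2-SVP, M06-2X/6-311+G(d,p)//B3LYP-D3(BJ)/def2-SVP moves the barrier, counted from the complex of the two partners, by 0.1 kcal/mol: the two values count as about the same; both barriers are in electronic energy in the gas phase. For the next level, set against B3LYP-D3(BJ)/def2-SVP, ωB97X-D/6-311+G(d,p)//B3LYP-D3(BJ)/def2-SVP moves the barrier, counted from the complex of the two partners, by 0.5 kcal/mol: the two values count as about the same; both barriers are in electronic energy in the gas phase. And to close the list, set against B3LYP-D3(BJ)/def2-SVP, ωB97M-V/def2-TZVP//B3LYP-D3(BJ)/def2-SVP lowers the barrier, counted from the complex of the two partners, by 1.1 kcal/mol; both barriers are in electronic energy in the gas phase.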